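How do I read the barrier quoted for a step like this one?

Let us begin with the drawing, and with what sits on the atoms that react: `C[C:1](=O)[O:3]/[C:2](C)=[C:5](/c1cccnc1)[C:8](C(F)(F)F)=[O:6]>>C[C:1](=O)[O:6]/[C:8](C(F)(F)F)=[C:5](/c1cccnc1)[C:2](C)=[O:3]`.

The step drawn here, read from left to right, is a 1,5-shift of an acyl group between the two oxygens of an enol ester of a 1,3-dicarbonyl compound.

Take the left-hand structure atom by atom. C1 is the carbonyl carbon of an acetyl group: it bears a methyl group and a doubly bonded oxygen that carries no label, and its remaining bond runs to O3. O3 links that acetyl group to C2. C2 bears a methyl group of its own and stands in a carbon-carbon double bond to C5. C5 carries a pyridine ring, joined through the ring carbon two bonds away from the ring nitrogen, and it is also bonded to C8. C8 is a ketone carbon: it bears a trifluoromethyl group and is doubly bonded to O6.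

The chain C2, C5, C8 thus holds two oxygens at its ends. O3 is singly bonded to C2 and carries the acetyl group; O6 is doubly bonded to C8 and carries nothing further.

Now the bonds. O6-C1 forms and O3-C1 breaks, while C1 keeps its methyl group and its own carbonyl oxygen. In the same step the double bonds of the chain change places: C2-O3 rises to a double bond, C5-C2 drops to a single bond, C8-C5 rises to a double bond, and O6-C8 drops to a single bond.

What is new in the product is the enol ester at the other end of the chain: the acetyl group stands on O6, C8 bears that oxygen beside its trifluoromethyl group, and C2 is now a ketone carbon with its methyl group. Nothing is added or lost, and the two structures are isomers.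

In this class one molecule passes through the saddle point; level, geometries and harmonic frequencies: B3LYP-D3(BJ)/def2-SVP; an ideal gas, 298.15 K, 1 atm; barriers count from the reactant at its lowest located minimum.

From electronic to Gibbs free energy a barrier adds three changes: zero-point energy, thermal enthalpy, and entropy times minus the temperature.

In electronic energy 13.1 kcal/mol, in free energy 13.9 kcal/mol: this reaction's correction comes to +0.8 kcal/mol.

By itself the entropy term is +1.8 kcal/mol: on one molecule's way to the saddle point, translation and nearly all rotation stay as they were.

213 reactions of the class are counted: their median correction is +0.7 kcal/mol, and four of five run from -0.2 kcal/mol to +1.6 kcal/mol; here it lies inside that range.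

Adding 0.7 kcal/mol to the electronic barrier of each of these reactions gave the one in free energy to within 0.9 kcal/mol in at least four cases in five: the margin to keep.

13.1 kcal/mol plus 0.7 kcal/mol makes 13.8 kcal/mol; computed: 13.9 kcal/mol; the gap, 0.1 kcal/mol, lies inside the margin.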